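`C[C:8](C)=[CH:9]Br.Clc1ccc([C:1](=[O:7])[O:3][OH:2])cc1>>C[C:8]1(C)[C@H:9](Br)[O:2]1.Clc1ccc([C:1]([OH:7])=[O:3])cc1`

`C[C:8](C)=[CH:9]Br.C[C:1](=[O:7])[O:3][OH:2]>>C[C:8]1(C)[C@@H:9](Br)[O:2]1.C[C:1]([OH:7])=[O:3]`

One class holds both reactions shown: taken from left to right as drawn, either one is an epoxidation of an alkene by a peracid (the Prilezhaev reaction).

The two peracids differ at one position: C1 carries a 4-chlorophenyl group in the 4-chlorophenyl member and a methyl group in the methyl member. On the left-hand side of each reaction stand the alkene and the peracid. The alkene has a carbon-carbon double bond between C8, which bears two methyl groups, and C9, which bears the bromine. In the peracid, a chain runs from C1 through O3 and O2 to H2, and O7 is doubly bonded to C1. On the right-hand side stand two molecules. One is a three-membered ring of two carbons and one oxygen. The other is a carboxylic acid.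

In both members three bonds form, C8-O2, C9-O2 and H2-O7, and two break, O2-O3 and O2-H2. O2 belongs to the ring, bridging C8 and C9, and the former H2 is bonded to O7. C8-C9 drops to a single bond. C1-O7 drops to a single bond, and O3-C1 rises to a double bond.

The changed group stands on C1 on both sides, an atom whose two bonds to oxygen change their order, and it is next to O3 and O7. On the left-hand side O2 lies two bonds from C1. On the right-hand side the group belongs to the acid, a separate molecule from the ring that holds C8, C9 and O2. In the 4-chlorophenyl member the chlorine stands para to the ring carbon bonded to C1.

Which member has the lower, that is the more negative, reaction energy is said only for differences above 1.0 kcal/mol; one definition serves both members: right-hand side less left-hand side, taken between the separate, relaxed molecules of the two sides; gas phase and electronic energy are common to the four reaction energies; the four numbers rest on the structures optimised at B3LYP-D3(BJ)/def2-SVP.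

At B3LYP/def2-SVP the 4-chlorophenyl member shows a reaction energy of -51.3 kcal/mol, the methyl member one of -50.2 kcal/mol: a difference of 1.1 kcal/mol, and the 4-chlorophenyl member lies lower.

For the reaction energy at B3LYP-D3(BJ)/def2-SVP the calculation returns -51.3 kcal/mol for the 4-chlorophenyl member and -50.3 kcal/mol for the methyl member; with a difference of 1.0 kcal/mol no lower member is named.

The methyl member's reaction energy less the 4-chlorophenyl member's equals the energy of an exchange on paper, in which the methyl member's reaction runs forwards and the 4-chlorophenyl member's backwards.

On going from B3LYP/def2-SVP to B3LYP-D3(BJ)/def2-SVP the reaction energy of the 4-chlorophenyl member shifts by 0.0 kcal/mol, the one of the methyl member by -0.1 kcal/mol: the difference goes from +1.1 kcal/mol to +1.0 kcal/mol, a change of 0.1 kcal/mol.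

The count for this class covers 570 pairs built from 412 reactions: the median sizes are 0.1 kcal/mol for the shift of a reaction energy and 0.1 kcal/mol for the change of a difference; in eight pairs out of ten the change stays at 0.2 kcal/mol or less; a lower member can be named at B3LYP/def2-SVP in 315 pairs: at B3LYP-D3(BJ)/def2-SVP the same member is lower in 309, the other in none, and the call is too close in 6; that count includes this pair.

In the case of one more pair from this class, the difference at B3LYP-D3(BJ)/def2-SVP can be put equal to the one at B3LYP/def2-SVP, a rule that is off by 0.2 kcal/mol or less eight times out of ten; the ranking is kept in 309 of 315 ranked pairs; in this class one reaction energy alone shifts no more than a difference changes: 0.1 kcal/mol against 0.1 kcal/mol in the median; agreement between the two settings is counted; the accuracy of either level is a separate matter.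

In this pair the difference changes by 0.1 kcal/mol, within the rule's 0.2 kcal/mol; the ranking that can be given at B3LYP/def2-SVP, with the 4-chlorophenyl member lower, is too close to call at B3LYP-D3(BJ)/def2-SVP.

How often such an estimate holds was counted on some computed cases of the class; for further cases it may hold less often.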